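`[O:2]=[CH2:6].[H]/N=C\[CH:9](C)[CH3:3]`

I start with the ring. Six atoms take part: C6, H9, C9, C3, H3 and O2. I trace it round. C6 is joined to O2 in the small partner. O2 reaches to H3. H3 sits on C3. C3 is joined to C9. C9 carries H9. H9 reaches back to C6. That closes the loop.

Now the molecules themselves. One is `[O:2]=[CH2:6]`. The other is `[H]/N=C\[CH:9](C)[CH3:3]`. C9 bears a methyl group, the imine carbon, H9 and C3. The whole change is `[O:2]=[CH2:6].[H]/N=C\[CH:9](C)[CH3:3]>>[OH:2][CH3:6].[H]/N=C\[C:9](C)=[CH2:3]`.

I list the bonds. C6-H9 forms. O2-H3 forms. H9-C9 breaks. H3-C3 breaks. In the drawn structures C9-C3 rises to a double bond. C6-O2 drops to a single bond. Two hydrogens leave one molecule and land on the other. The products are `CO` and `[H]/N=C\C(=C)C`.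

What is open? Where on the path does the transition state lie? How high is it? Does the path run through one stage or through several? Which of the two hydrogens has gone further across at the top?

I need conventions before any number. For the energies, the level is B3LYP-D3(BJ)/def2-SVP in the gas phase and the energies are given in electronic energy, unless something else is named; a barrier is counted from the complex of the two partners. For the bonds, bond orders are Wiberg bond orders in the IAO basis.

I take the shape of the path as my opening question. In the calculation, the path runs in one stage. No intermediate to look for, then. I go straight to the top.

Where is the top? The computed path says that the transition state lies at 61% of the stretch of the path in which the bonds change. I look at that point and keep my eye on the two hydrogens, each held between its old carbon and its new atom. There, 61% into the stretch of the path in which the bonds change, the electronic energy at B3LYP-D3(BJ)/def2-SVP in the gas phase stands at 44.2 kcal/mol above the complex of the two partners; C6-H9 is 1.26 Å long (bond order 0.59), O2-H3 is 1.30 Å long (0.37), H9-C9 is 1.49 Å long (0.34), H3-C3 is 1.28 Å long (0.53).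

How does that position read in terms of the bonds? Judged by how far the bond changes have come, the transition state is central.

Now the two hydrogens against each other. H9 goes to carbon, H3 goes to oxygen. For the two new bonds, C6-H9 is further along than O2-H3 at the transition state. I also set the new bond at carbon against the breaking bond at the methyl end: at the transition state, C6-H9 is further along than H3-C3. And within the transfer of H3 itself, at the transition state, H3-C3 and O2-H3 are about equally far along.

The midpoints of the four changes are worth placing too. On the side of H9, H9-C9 is half changed at 56% of the stretch of the path in which the bonds change, and C6-H9 is half changed at 57% of that stretch. On the side of H3, H3-C3 is half changed at 62% of that stretch, and O2-H3 is half changed at 63% of that stretch.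

How high is the climb? The top of the path corresponds to a barrier of 44.2 kcal/mol in electronic energy above the complex of the two partners at B3LYP-D3(BJ)/def2-SVP in the gas phase. A single-point energy on the same geometry yields a barrier of 51.2 kcal/mol in electronic energy above the complex of the two partners at ωB97M-V/def2-TZVP//B3LYP-D3(BJ)/def2-SVP in the gas phase.

I move on to the product end. What to check there is whether both hydrogens rest on their new atoms and how distant the old carbons are. At this end, 98% into the stretch of the path in which the bonds change, the electronic energy at B3LYP-D3(BJ)/def2-SVP in the gas phase stands at 20.8 kcal/mol above the complex of the two partners; C6-H9 is 1.10 Å long (bond order 0.92), O2-H3 is 0.98 Å long (0.79), H9-C9 is 1.95 Å long (0.04), H3-C3 is 1.76 Å long (0.08).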